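A: In `CC(C)[N+:9]([BH3-:8])=[C:4](C)C>>CC(C)[N:9]([BH2:8])[CH:4](C)C`, the left side has N9 positively charged, bearing an isopropyl group and double-bonded to C4, which carries two methyl groups. B8 sits on N9 with a negative formal charge and three hydrogens, H8 among them.

B: And what changes from left to right?

A: The H8-C4 bond forms and B8-H8 breaks. C4-N9 drops to a single bond. B8 stays bonded to N9, and both atoms lose their formal charges.

B: How would you class that?

A: The step drawn here, read from left to right, is a hydride shift from boron to carbon in the Lewis adduct of a borane and an imine. The step starts from the Lewis adduct of the borane and the imine, and the B-N bond stays; this calculation treats that adduct alone, in the gas phase.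

B: What would one expect from the structures alone?

A: The forecaster pictured H8 reaching across from B8 to C4 at a pinched angle. That reach would cost energy. The forecaster reasoned that a hydride on negatively charged boron should be very nucleophilic. The carbon C4 should be strongly electrophilic beside the positive nitrogen. The forecaster concluded that these effects would pull against each other in the barrier.

B: And the energy of the whole step?

A: One would expect a clear release of energy. The forecaster reasoned that a strong carbon-hydrogen bond should replace a weaker boron-hydrogen bond. The separated charges should cancel, and a nitrogen-to-boron pi interaction should appear. Only the lost carbon-nitrogen pi bond should work against that.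

B: How high is the climb, then?

A: The level is ωB97M-V/def2-TZVP//B3LYP-D3(BJ)/def2-SVP in the gas phase and the energies are given in electronic energy, unless something else is named; a barrier is counted from the reactant at its lowest located minimum. The climb comes to a 24.8 kcal/mol barrier in electronic energy above the reactant at its lowest located minimum at ωB97M-V/def2-TZVP//B3LYP-D3(BJ)/def2-SVP in the gas phase. The blind forecast of 30.0 kcal/mol for the barrier in electronic energy above the reactant at its lowest located minimum at ωB97M-V/def2-TZVP//B3LYP-D3(BJ)/def2-SVP in the gas phase came out 5.2 kcal/mol too high.

B: What do other levels give on the same geometries?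

A: On the geometries optimised at B3LYP-D3(BJ)/def2-SVP, the saddle point's and those of the minima on both sides, the barrier in electronic energy above the reactant at its lowest located minimum in the gas phase comes to 27.0 kcal/mol at B3LYP-D3(BJ)/def2-SVP, 26.7 kcal/mol at B3LYP/6-31G(d), 24.7 kcal/mol at PBE0-D3(BJ)/def2-TZVP, 25.6 kcal/mol at ωB97X-D/def2-TZVP and 24.8 kcal/mol at ωB97M-V/def2-TZVP.

B: And set against the level of the geometry itself?

A: Start with the smaller basis: going from B3LYP-D3(BJ)/def2-SVP to B3LYP/6-31G(d)//B3LYP-D3(BJ)/def2-SVP, in electronic energy in the gas phase, moves the barrier, counted from the reactant at its lowest located minimum, by 0.3 kcal/mol, which counts as about the same (this shift includes the effect of dropping the dispersion correction). The next case is a change of functional and basis: going from B3LYP-D3(BJ)/def2-SVP to PBE0-D3(BJ)/def2-TZVP//B3LYP-D3(BJ)/def2-SVP, in electronic energy in the gas phase, lowers the barrier, counted from the reactant at its lowest located minimum, by 2.3 kcal/mol. The third comparison runs the same way: going from B3LYP-D3(BJ)/def2-SVP to ωB97X-D/def2-TZVP//B3LYP-D3(BJ)/def2-SVP, in electronic energy in the gas phase, lowers the barrier, counted from the reactant at its lowest located minimum, by 1.4 kcal/mol.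

B: Where does the step lead?

A: The path closes with a -23.5 kcal/mol reaction energy in electronic energy between the minima at the two ends of the path at B3LYP-D3(BJ)/def2-SVP in the gas phase. The minima also give a -23.7 kcal/mol reaction energy in electronic energy between the minima at the two ends of the path at ωB97M-V/def2-TZVP//B3LYP-D3(BJ)/def2-SVP in the gas phase. The molecules show a -23.7 kcal/mol reaction energy in electronic energy between the separate, relaxed molecules of the two sides at ωB97M-V/def2-TZVP//B3LYP-D3(BJ)/def2-SVP in the gas phase. The blind forecast of -28.0 kcal/mol for the reaction energy in electronic energy between the separate, relaxed molecules of the two sides at ωB97M-V/def2-TZVP//B3LYP-D3(BJ)/def2-SVP in the gas phase came out 4.3 kcal/mol too low.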